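How high is the barrier of `N#CC[N:9]=[N+:8]=[N-:6].COC(=O)O[CH:1]=[C:4](C)C>>COC(=O)O[C@@H:1]1[N:9](CC#N)[N:8]=[N:6][C:4]1(C)C`, and from what is it counted?

In the azide, N9 carries the cyanomethyl group and N6 is the terminal nitrogen. In the alkene, C1 carries the carbonate oxygen and one hydrogen, while C4 carries two methyl groups. N9-C1 forms and N6-C4 forms, which closes a ring of five atoms, and C1-C4 and N8-N9 each drop to a single bond.

As drawn, from left to right, this step is a 1,3-dipolar cycloaddition of an azide to an alkene.

The forecaster expected the carbonate oxygen to push electron density toward C4. The forecaster reasoned that the cyano group would lower the frontier orbitals of the azide, and that this would help the alkene react with it. The two methyl groups on C4 should work against this, and the carbonate oxygen should be a weaker donor than an ether oxygen. For the overall energy change, the forecaster reasoned that new sigma bonds in the ring would repay the pi bonds lost. It expected the methyl groups and the lost conjugation of the oxygen with the alkene to cost some of that gain.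

Energies are given in electronic energy at ωB97M-V/def2-TZVP//B3LYP-D3(BJ)/def2-SVP in the gas phase and a barrier is counted from the separated molecules, unless something else is named. The saddle point has a barrier that comes to 16.2 kcal/mol in electronic energy above the separated molecules at ωB97M-V/def2-TZVP//B3LYP-D3(BJ)/def2-SVP in the gas phase. The blind forecast of 23.0 kcal/mol for the barrier in electronic energy above the separated molecules at ωB97M-V/def2-TZVP//B3LYP-D3(BJ)/def2-SVP in the gas phase came out 6.8 kcal/mol too high.

Zero-point vibration comes in next, with a barrier that comes to 17.4 kcal/mol in electronic energy with zero-point energy above the separated molecules at ωB97M-V/def2-TZVP//B3LYP-D3(BJ)/def2-SVP in the gas phase. The enthalpy of activation is the heat content of the transition state minus that of the reactants, which adds thermal energy and a pressure-volume term to the electronic energy. For this quantity the calculation finds a barrier that comes to 16.7 kcal/mol in enthalpy above the separated molecules at ωB97M-V/def2-TZVP//B3LYP-D3(BJ)/def2-SVP in the gas phase. The next step on the ladder brings a barrier that comes to 31.9 kcal/mol in free energy (harmonic, 1 atm) above the separated molecules at ωB97M-V/def2-TZVP//B3LYP-D3(BJ)/def2-SVP in the gas phase. A different treatment of the low modes gives a barrier that comes to 32.0 kcal/mol in free energy (low modes after Grimme, 1 atm) above the separated molecules at ωB97M-V/def2-TZVP//B3LYP-D3(BJ)/def2-SVP in the gas phase. A change of standard state leads to a barrier that comes to 30.0 kcal/mol in free energy (harmonic, 1 M) above the separated molecules at ωB97M-V/def2-TZVP//B3LYP-D3(BJ)/def2-SVP in the gas phase. Both changes at once give a barrier that comes to 30.1 kcal/mol in free energy (low modes after Grimme, 1 M) above the separated molecules at ωB97M-V/def2-TZVP//B3LYP-D3(BJ)/def2-SVP in the gas phase.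

The starting point is a choice as well, and the minimum at the reactant end of the path offers a second zero. From there the climb is a barrier that comes to 23.8 kcal/mol in electronic energy above the complex of the two partners at ωB97M-V/def2-TZVP//B3LYP-D3(BJ)/def2-SVP in the gas phase. The same zero yields a barrier that comes to 27.6 kcal/mol in free energy (harmonic, 1 M) above the complex of the two partners at ωB97M-V/def2-TZVP//B3LYP-D3(BJ)/def2-SVP in the gas phase. Counted from the complex of the two partners the barrier in electronic energy at B3LYP-D3(BJ)/def2-SVP in the gas phase is 10.1 kcal/mol higher than counted from the separated molecules. One caution: in a basis of this size each partner borrows the other's basis functions once the two are close, which lowers the complex and the transition state by a few kcal/mol against the separated molecules (basis-set superposition).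

The path shows a reaction energy of -25.7 kcal/mol in electronic energy between the minima at the two ends of the path at B3LYP-D3(BJ)/def2-SVP in the gas phase. It also shows a reaction energy of -32.0 kcal/mol in electronic energy between the minima at the two ends of the path at ωB97M-V/def2-TZVP//B3LYP-D3(BJ)/def2-SVP in the gas phase. The step has a reaction energy of -39.6 kcal/mol in electronic energy between the separate, relaxed molecules of the two sides at ωB97M-V/def2-TZVP//B3LYP-D3(BJ)/def2-SVP in the gas phase. The blind forecast of -29.0 kcal/mol for the reaction energy in electronic energy between the separate, relaxed molecules of the two sides at ωB97M-V/def2-TZVP//B3LYP-D3(BJ)/def2-SVP in the gas phase came out 10.6 kcal/mol too high.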